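In `c1c(cccc1)/C=C/[CH:3]=[CH:5]/C(C1C(NCC=1O)=O)=O.[CH:7]1C[CH:6]=[CH:8][CH:1]=1.c1cc(ccc1)Nc1c(c(=O)c1Nc1ccccc1)=O>>[C@H:3]1([C@@H:5](C(=O)C2C(=O)NCC=2O)[C@@H:6]2C[C@H:7]1[CH:1]=[CH:8]2)/C=C/c1ccccc1.c1cccc(Nc2c(c(c2Nc2ccccc2)=O)=O)c1`, the substrate carries a ketone carbonyl group on C5 and, on C3, an alkenyl arm bearing a phenyl ring. The ketone carbonyl carbon is also bonded to a five-membered ring, which holds a ring amide and an enol hydroxyl group. The arm on C3 contains a second carbon-carbon double bond, which has no label and stands unchanged in the product. In the cyclopentadiene, C7 and C6 are the terminal carbons of the diene unit, C1 and C8 are its inner carbons, and a methylene group links C7 to C6. The diphenylsquaramide, with a four-membered ring, two carbonyl groups and two nitrogen atoms that each bear a phenyl ring, is drawn identically on both sides of the arrow. What it contributes is a question that the drawn structures leave open.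

The drawing shows a Diels-Alder reaction of an unsaturated carbonyl compound with a squaramide beside it. The source of coordinates and energies is a neural network potential, OrbMol v2. The potential stands in for ωB97M-V with def2-TZVPD. A small network taught on like steps at the potential's target DFT level corrected geometries and energies alike.

Two bonds form, C3-C7 and C5-C6. C5-C3, C7-C1 and C8-C6 each drop to a single bond, and C1-C8 turns into a double bond. With different groups on C5 and C3, do the two new bonds reach the same length at the transition state? The two differ: C5-C6 in the transition state, 2.36 Å, is longer than C3-C7, 2.04 Å. For comparison, the computation finds a C3-C7 distance of 1.57 Å at the path's product end and C5-C6 measuring 1.57 Å at the path's end.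

For a second view of the saddle point, bond orders are of Wiberg's kind, computed with GFN2-xTB. How far have the new bonds formed there, and how far have the drawn double bonds changed? The two new bonds carry a C3-C7 bond order of 0.41 at the saddle and a C5-C6 bond order of 0.22. The alkene of the substrate shows a C5-C3 bond order of 1.35. Across the cyclopentadiene, the optimised structure shows a C7-C1 bond order of 1.40, a C1-C8 bond order of 1.41 and a C8-C6 bond order of 1.49.

How large is the barrier, and where does the step lie in energy on the product side? For the energies, gas-phase electronic energy is meant, measured from the path's first minimum; in that minimum the molecules form a single complex. The step faces a 17.7 kcal/mol barrier. The step as a whole has an energy of reaction of -20.2 kcal/mol between the minima at either end, with the products together as one complex. One conformer and arrangement of the partners was followed, and a lower one is not ruled out. A hydrogen bond that is not drawn joins a hydrogen on nitrogen of the diphenylsquaramide to a carbonyl oxygen (two bonds from C5) at all three points. The carbonyl group on the alkene lies under the diene (endo), and the other approach is not told here.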